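`[N-:6]=[N+:9]=[O:2].COB(OC)[C:7]#[CH:4]`

The bonds to be made are O2-C7 and N6-C4, and none has to be broken outright: `[N-:6]=[N+:9]=[O:2].COB(OC)[C:7]#[CH:4]>>COB(OC)[c:7]1[o:2][n:9][n:6][cH:4]1`. The step drawn here, read from left to right, is a 1,3-dipolar cycloaddition of nitrous oxide to an alkyne.

Nitrous oxide is a chain of three atoms, N6, N9 and O2, in that order. N6 carries the negative formal charge and is joined to N9 by a drawn double bond. N9 carries the positive formal charge and is joined to O2 by a second drawn double bond. The alkyne is the triple bond C7-C4, and its two ends differ. C4 bears a hydrogen atom. C7 bears a boron atom, and that boron carries two methoxy groups through their oxygens. O2 is the atom that bonds to the boron-bearing carbon C7, and N6 is the one that bonds to the hydrogen-bearing carbon C4. The product has a new ring of O2, N9, N6, C4 and C7, free of formal charges, with the boron group on C7 beside O2 and the hydrogen on C4 beside N6; C7-C4, O2-N9 and N9-N6 are drawn as ring bonds.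

In this class two molecules meet at the saddle point; its barriers here are measured from the separated molecules, at B3LYP-D3(BJ)/def2-SVP, gas phase, on that level's own geometries and harmonic frequencies. At absolute zero the vibrations still hold energy, the zero-point energy; its change up to the saddle point corrects the electronic barrier. A barrier of 21.6 kcal/mol with zero-point energy stands beside this step's electronic barrier of 21.0 kcal/mol: the correction is +0.6 kcal/mol. In the 119 steps counted for this class the median correction is +0.6 kcal/mol, four in five from +0.5 kcal/mol to +0.7 kcal/mol; this step's correction lies inside that range. With 0.6 kcal/mol added, the electronic barrier met the barrier with zero-point energy within 0.1 kcal/mol in at least four of five counted steps; the same serves for a further step of the class. Applied here the rule yields 21.6 kcal/mol, the calculation 21.6 kcal/mol; that leaves 0.0 kcal/mol, which is inside the margin.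

How often such an estimate holds was counted on some computed cases of the class; for further cases it may hold less often.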